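Here is the step as drawn: `c1(c(OC)cc(cc1OC)C(=O)c1cn2c(n1)[c:5](nc(Br)c2)[Cl:7])OC.c1cc(F)cc[c:2]1[O-:9]>>Fc1cc[c:2](cc1)[O:9][c:5]1c2n(cc(C(=O)c3cc(c(OC)c(OC)c3)OC)n2)cc(n1)Br.[Cl-:7]`.

The forecaster thought first of C5, the carbon bearing chlorine, as the place where the phenoxide oxygen O9 would attack, with chloride leaving. The change drawn is an attack by an anion at a halogen-bearing aromatic carbon. Read off the drawing, C5-O9 forms and C5-Cl7 breaks, and in the product O9 joins C2 to C5.

The forecaster reasoned that C5 should be strongly activated by the neighbouring ring nitrogen. The forecaster argued that the ring bromine and the aroyl ketone should draw further electron density from the ring system, so that added negative charge could spread onto the ring nitrogens. Phenoxide was expected to be a soft and moderately weak nucleophile, and the para fluorine should change it little. The forecaster judged chloride a good leaving group.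

On the cost side, the anion would have to give up part of its ion-dipole contact with the substrate. It would also have to lose some of its own delocalisation. Against that, the electron-poor ring should accept charge very well. From these costs and gains the forecaster inferred one figure for the barrier.

The forecaster pictured one nearly concerted transition state. The forming carbon-oxygen bond should be well short of a van der Waals contact and clearly longer than a finished bond. The carbon-chlorine bond should be stretched noticeably, since the forecaster assumed that its breaking would be in progress at that point.

Now the calculation. The geometries and energies were computed with a neural network potential, OrbMol v2. Barriers count from the two partners' complex, as gas-phase electronic energy, where nothing else is named.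

How high is the climb? The step shows a barrier of 7.6 kcal/mol. The blind guess of 11.0 kcal/mol for the barrier came out 3.4 kcal/mol too high. For the step as a whole the computation shows a -25.5 kcal/mol reaction energy, between the minima at either end, where the products lie together as one complex. The path began from a single starting conformer.

Next, the bonds themselves. Wiberg bond orders and charges are from GFN2-xTB. Around C5 and O9 the computed structure shows a C5-O9 bond order of 0.37 at the transition state, a C5-Cl7 bond order of 0.96 and a C2-O9 bond order of 1.23.

Then the distances, one bond at a time. For the new bond to oxygen, the computed geometries give a C5-O9 distance of 1.35 Å at the path's product end and a C5-O9 distance of 1.93 Å at the saddle point. The forecast of 1.90 Å for C5-O9 came out 0.03 Å too short.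

On the chlorine side, the structures show C5-Cl7 at 1.73 Å at the reactant end and a C5-Cl7 distance of 1.75 Å at the transition state. The forecast of 1.95 Å for C5-Cl7 lay 0.20 Å too long. The potential approximates ωB97M-V/def2-TZVPD. To match DFT on like steps, the energy of the saddle point was lowered by three tenths of a kcal/mol.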